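A: In `COC(=O)[C:8]1=[CH:5][CH:6]=[CH:3][CH2:1][S:7]1>>COC(=O)[C:8](/[CH:5]=[CH:6]\[CH:3]=[CH2:1])=[S:7]` a methoxycarbonyl group sits on C8, and C8 is bonded to S7. The 2-furyl member, `C1=CCSC(c2ccco2)=C1`, carries its ring on that same carbon, and nothing else in the molecule is changed.

B: What do the two drawn reactants share?

A: Both are drawn with a six-membered ring holding one sulfur. C1 is the methylene end of that ring, and it carries no varied group.

B: And what happens to the ring?

A: S7-C1 breaks and the ring opens to a chain. S7-C8 rises to a double bond. C1-C3 and C5-C6 rise to double bonds as well, while C3-C6 and C5-C8 drop to single bonds.

B: So the change sits on a carbon that keeps its sulfur but alters its bond to it. What would one expect from the structures alone?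

A: The forecaster reasoned that C8 would start electron-rich through the ring sulfur. It thought that this carbon would turn electron-poor as thiocarbonyl character developed. It reasoned that the 2-furyl ring would donate into that carbon at the transition state. It argued that the ester group would stabilise the closed ring and offer little help at the transition state. The forecaster concluded that the 2-furyl member would have the lower barrier. It also guessed the size of the gap between the two barriers. Unless something else is named, an energy here is an electronic energy at ωB97M-V/def2-TZVP on geometries from B3LYP-D3(BJ)/def2-SVP in the gas phase and a barrier is counted from the reactant at its lowest located minimum. On the ranking of the two members, the blind forecast that the 2-furyl member would have the lower barrier holds: the barrier in electronic energy above the reactant at its lowest located minimum at ωB97M-V/def2-TZVP//B3LYP-D3(BJ)/def2-SVP in the gas phase for the methoxycarbonyl member, 35.8 kcal/mol, is higher than that for the 2-furyl member, 32.7 kcal/mol. The blind forecast of 2.5 kcal/mol for the gap by which the 2-furyl member would lie below the other, both barriers taken in electronic energy above the reactant at its lowest located minimum at ωB97M-V/def2-TZVP//B3LYP-D3(BJ)/def2-SVP in the gas phase, came out 0.6 kcal/mol too small, which counts as a hit.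

B: Put the effect of the one change at C8 in a single statement.

A: From the methoxycarbonyl member to the 2-furyl member, the barrier in electronic energy above the reactant at its lowest located minimum at ωB97M-V/def2-TZVP//B3LYP-D3(BJ)/def2-SVP in the gas phase of the 2-furyl member lies 3.1 kcal/mol below that of the methoxycarbonyl member.

B: Now each transition state. How far has the breaking bond come in each?

A: Bond orders are Wiberg bond orders in the IAO basis, at B3LYP-D3(BJ)/def2-SVP. The share of its change in bond order that S7-C1 has made at the transition state of the methoxycarbonyl member, 77%, and that at the transition state of the 2-furyl member, 74%, are about the same.

B: Where do the saddle points stand on the path?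

A: The transition state is late in both members.

B: And where does the step end?

A: The reaction energy in electronic energy between the reactant and the product, each at its lowest located minimum at ωB97M-V/def2-TZVP//B3LYP-D3(BJ)/def2-SVP in the gas phase for the methoxycarbonyl member, 25.3 kcal/mol, is higher than that for the 2-furyl member, 19.8 kcal/mol.

B: What do the two barriers look like with the method that supplied the geometries?

A: The barrier in electronic energy above the reactant at its lowest located minimum at B3LYP-D3(BJ)/def2-SVP in the gas phase for the methoxycarbonyl member, 28.5 kcal/mol, is higher than that for the 2-furyl member, 24.7 kcal/mol.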